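Start from the drawing: `c1coc([C:2]([CH:6]=[CH2:9])=[O:5])c1.C1C[CH:8]=[CH:7]O1>>c1coc([C:2]2=[CH:6][CH2:9][C@@H:7]3OCC[C@@H:8]3[O:5]2)c1`. On the left, `[CH2:9]=[CH:6][C:2](=[O:5])c1ccco1` is a vinyl ketone: the carbonyl carbon C2 carries a furan ring, is double-bonded to O5 and joined to C6, and C6 is double-bonded to the terminal methylene C9. Its partner `[CH:8]1=[CH:7]OCC1` is a dihydrofuran with a ring double bond between C7 and C8. C7 sits next to the ring oxygen, C8 next to a ring methylene, and each carries one hydrogen. As drawn, from left to right, this step is a hetero-Diels-Alder reaction of a heterodiene with an alkene.

The heterodiene is the chain O5, C2, C6, C9. Two bonds form: C9-C7 and O5-C8. C2-O5, C9-C6 and C7-C8 each drop to a single bond, and C6-C2 rises to a double bond. At the saddle point the reacting atoms form a ring of six atoms, and the transition state is exo. The product `[CH:6]1=[C:2](c2ccco2)[O:5][C@H:8]2CCO[C@H:7]2[CH2:9]1` has a new ring of O5, C2, C6, C9, C7 and C8, which shares C7-C8 with the dihydrofuran's old ring. C2 now bears O5, the furan ring and the double bond to C6; C9 is a methylene joined to C7; C8 bears O5.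

The two barriers told here count from the separated molecules; in this class two molecules meet at the saddle point; all at B3LYP-D3(BJ)/def2-SVP, geometries and harmonic frequencies too, as ideal gases at 298.15 K and 1 atm each. To reach a free energy of activation the electronic barrier is corrected for zero-point energy, for thermal enthalpy and, through minus the temperature times its change, for entropy. This step's barrier goes from 17.9 kcal/mol in electronic energy to 32.9 kcal/mol in free energy: by +15.0 kcal/mol. By itself the entropy term is +14.4 kcal/mol: two molecules that moved freely are one unit at the saddle point, and that motion is now vibration. Among 153 steps of this class the correction runs from +13.8 kcal/mol to +15.5 kcal/mol in four cases of five, with +14.6 kcal/mol as its median; the step told here lies inside that range. With only the electronic barrier of a further step in hand: add 14.6 kcal/mol, keep 0.9 kcal/mol as margin; at least four of five counted steps lay inside. Tried on this step: 17.9 kcal/mol and 14.6 kcal/mol add up to 32.5 kcal/mol; the calculation gives 32.9 kcal/mol: 0.4 kcal/mol off, inside the margin. On the same geometries the more reliable ωB97M-V/def2-TZVP gives this step an electronic barrier of 24.9 kcal/mol.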